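Which groups sit on the reacting atoms? Two neutral molecules stand on the left, methanol and an imine, and the labels mark the atoms that take part: `[CH3:3][OH:6].COC/[N:1]=[CH:5]/c1ccccc1>>[CH2:3]=[O:6].COC[NH:1][CH2:5]c1ccccc1`.

As drawn, from left to right, this step is an uncatalysed transfer of two hydrogens from an alcohol to an imine.

What does the alcohol bring? Methanol has one carbon, C3, and one oxygen, O6, joined by a single bond. C3 carries three hydrogens, among them H3, and O6 carries H6. No further group stands on either atom, and two of the hydrogens on C3 stay on that carbon.

What does the imine bring? Its reacting atoms are the two ends of the double bond between N1 and C5. C5 carries one hydrogen and a phenyl group. N1 carries a methoxymethyl group: a methylene carbon bonded to N1, an oxygen on that carbon, and a methyl group on the oxygen. N1 bears no hydrogen as drawn.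

Which bonds to hydrogen change? Two bonds break, H3-C3 and O6-H6. Two bonds form, H3-C5 and H6-N1. The hydrogen from carbon thus stays on a carbon, and the hydrogen from oxygen is taken up by nitrogen.

What becomes of the bonds between the heavier atoms? C3-O6 rises to a double bond. C5-N1 drops to a single bond. The phenyl group and the methoxymethyl group stay as drawn, with none of their own bonds on the list of changes.

What stands on the right? Formaldehyde and a secondary amine, in which N1 now bears the former H6 and a benzyl group beside the methoxymethyl group.

In this class two molecules meet at the saddle point; level, geometries and harmonic frequencies: B3LYP-D3(BJ)/def2-SVP, gas phase; both barriers count from the separated molecules.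

Vibrations keep half a quantum each even at absolute zero: the zero-point energy; its change on the way to the saddle point goes into the barrier.

A correction of -1.5 kcal/mol leads from 20.5 kcal/mol in electronic energy to 19.0 kcal/mol with zero-point energy.

76 reactions of the class are counted: their median correction is -1.3 kcal/mol, and four of five run from -2.0 kcal/mol to -0.7 kcal/mol.

A margin of 0.7 kcal/mol around the electronic barrier less 1.3 kcal/mol took in at least four in five of these reactions: keep it for a further reaction.

Here: 19.2 kcal/mol with the median correction, 19.0 kcal/mol by the calculation: 0.2 kcal/mol apart, inside the margin. With the geometries unchanged, a better level, ωB97M-V/def2-TZVP, gives this step an electronic barrier of 30.7 kcal/mol.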